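`C[c:9]1[n:3][n:4](-c2cccc(-c3ccncc3)c2)[c:1](=O)[o:7]1`

The question: which bonds break in this step, between which atoms, and what barrier does the step have? A methyl group sits on C9, an aryl group sits on N4, and C1 bears a carbonyl oxygen: `C[c:9]1[n:3][n:4](-c2cccc(-c3ccncc3)c2)[c:1](=O)[o:7]1>>C[C:9]#[N+:3][N-:4]c1cccc(-c2ccncc2)c1.O=[C:1]=[O:7]`.

As drawn, from left to right, this step is a loss of carbon dioxide from a 1,3,4-oxadiazol-2(3H)-one to a nitrile imine.

The reactant `C[c:9]1[n:3][n:4](-c2cccc(-c3ccncc3)c2)[c:1](=O)[o:7]1` holds a five-membered ring of C9, N3, N4, C1 and O7. In that ring C9 is bonded to N3 and O7, C1 is bonded to N4 and O7, and N3 and N4 are neighbours. The aryl group on N4 is a benzene ring that carries, meta to N4, a pyridine ring joined through the carbon opposite its nitrogen. Two bonds break, C9-O7 and N4-C1. C1, O7 and the carbonyl oxygen make up the carbon dioxide `O=[C:1]=[O:7]`, in which C1-O7 is a double bond. The other product, `C[C:9]#[N+:3][N-:4]c1cccc(-c2ccncc2)c1`, is an open chain running from the methyl group through C9, N3 and N4 to the aryl group. In this chain C9-N3 is a triple bond, N3 carries a formal positive charge and N4 a formal negative charge. N4 has three bonded neighbours in the reactant and two in the product: N3 and a carbon of the aryl group. C9 likewise has three bonded neighbours in the reactant and two in the product: N3 and the methyl carbon.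

Each barrier stands above the reactant at its lowest located minimum; the level is B3LYP-D3(BJ)/def2-SVP throughout, and the kind of energy is electronic; the structures are the gas-phase ones throughout, and a solvent model is laid on them in single-point calculations. This step's barrier stands at 49.6 kcal/mol in a conductor-like polarizable continuum model of acetonitrile and at 49.8 kcal/mol in the SMD (solvation model based on density) continuum model of acetonitrile; that makes a shift of +0.2 kcal/mol. Among the steps counted for the class, 111 in all, the same change of model shifts the barrier by +0.5 kcal/mol in the median, and by +0.2 kcal/mol to +0.8 kcal/mol in eight of ten; this step belongs to those counted and lies at the lower edge of that span. If a further step of this class is in question, add 0.5 kcal/mol to the value in the conductor-like model of acetonitrile, and the result estimates that step's barrier in the SMD model of acetonitrile, in most cases within 0.3 kcal/mol (so far does the span reach from its median); the margin is as wide as the shift scatters in the class and says nothing of a model's accuracy; the margin of this class is larger than half of its median shift (0.3 kcal/mol against 0.5 kcal/mol): in eight of ten counted steps the barrier shifts the same way, by +0.2 kcal/mol at one end and +0.8 kcal/mol at the other. Worked through for this step, 49.6 kcal/mol plus 0.5 kcal/mol equals 50.1 kcal/mol, while the SMD model of acetonitrile gives 49.8 kcal/mol; the two lie 0.3 kcal/mol apart, inside the margin; the barrier in the conductor-like model of acetonitrile, left as it is, lies 0.2 kcal/mol from the value computed in the SMD model of acetonitrile: nearer than the rule's estimate.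

How often such an estimate holds was counted on some computed cases of the class; for further cases it may hold less often.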